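What barrier does the substrate face when it meets the chloroacetamide, and what do the two changing bonds look like at the transition state?

Begin with what the forecaster could see: the structures, the two bonds that change, the level and the medium. It could see no number from the calculation, neither an energy nor a distance. Let us look at the same drawing. The reaction as drawn is `C1C[C@H]([N:3]2[C@H](CCCC)CCC[C@H]12)CCCC.CNC(=O)[CH2:7][Cl:8]>>CCCC[C@@H]1CCC[C@@H]2CC[C@@H](CCCC)[N@+:3]12[CH2:7]C(=O)NC.[Cl-:8]`. What happens here is a halide displacement at carbon by a tertiary amine.

In the reactants, N3 is bonded to three carbons and belongs to two fused rings, and C7 carries Cl8 and the amide carbonyl carbon. N3-C7 forms and C7-Cl8 breaks. In the product, N3 carries a formal positive charge and Cl8 is a chloride anion.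

The forecaster reasoned that turning two neutral partners into a cation and an anion should cost energy. It thought the adjacent amide carbonyl would lower the barrier through overlap with the breaking bond. It also expected the amide hydrogen on nitrogen to curl toward the departing chloride and offset part of the cost. The forecaster argued that three branched carbons around N3 would make the approach hard. That difficulty should push the barrier back up and keep the forming bond long. The forecaster concluded that these opposing effects would balance in a single estimate of the barrier. It expected N3-C7 to remain well above a normal single bond at the transition state. It also expected C7-Cl8 to be stretched far beyond its usual length, with strong ionic character.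

Now to the calculation. Behind the energies and structures stands the neural network potential OrbMol v2. Gas-phase electronic energy is meant, measured from the complex of both partners, if nothing else is said.

How high is this step? The computation returns a barrier of 30.2 kcal/mol. The blind guess of 25.0 kcal/mol for the barrier ended up 5.2 kcal/mol too low. A single starting conformer lies behind the barrier.

Next comes the geometry of the saddle point. GFN2-xTB supplied the Wiberg bond orders and the charges. The optimised structure has N3-C7-Cl8 at 168° at the transition state. Between the partners, the substrate has given up charge at the transition state, and the chloroacetamide has taken up charge at the saddle point.

Take the forming bond now. The computed structures show N3-C7 of length 2.09 Å in the transition state, set beside N3-C7 at 1.51 Å at the path's product end. The blind forecast of 2.05 Å for N3-C7 at the saddle lay 0.04 Å too short. The same saddle point carries a bond order of 0.35 for N3-C7.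

The leaving side comes next. Here the saddle point carries a bond order of 0.50 for C7-Cl8. For the length of this bond, the computation gives C7-Cl8 of length 1.79 Å at the reactant end, next to a C7-Cl8 distance of 2.31 Å in the transition state. The guess of 2.35 Å for C7-Cl8 lay 0.04 Å too long. The potential approximates ωB97M-V with def2-TZVPD.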